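Which bonds have to be made and broken in `N#Cc1ccc([S@:6](=O)[O:7][CH2:4][CH:3]=[CH2:1])cc1>>N#Cc1ccc([S:6](=O)([CH2:1][CH:3]=[CH2:4])=[O:7])cc1`? C1-S6 forms and C4-O7 breaks.

The step drawn here, read from left to right, is a [2,3] rearrangement of an allyl sulfinate to an allyl sulfone.

What stands at the reacting atoms in the reactant, `[CH2:1]=[CH:3][CH2:4][O:7][S@@:6](=O)c1ccc(C#N)cc1`? S6 bears a terminal oxygen, O7 and a benzene ring with a cyano group para to it, and the drawing gives S6 a defined configuration. O7 links S6 to the allyl chain at C4, a methylene carbon. C3 carries one hydrogen, and C1, the methylene end of the chain, is joined to C3 by the double bond.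

What happens along the chain and at O7? C1-C3 drops to a single bond, C3-C4 rises to a double bond, and O7-S6 rises to a double bond. At the saddle point the reacting atoms S6, O7, C4, C3 and C1 form a ring of five atoms.

What is new in the product, `[CH2:4]=[CH:3][CH2:1][S:6](=O)(=[O:7])c1ccc(C#N)cc1`? S6 now bears two doubly bonded oxygens and holds the allyl chain through C1, and C4 is the methylene end of the chain.

Gas phase, electronic energies, barriers from the reactant at its lowest located minimum; the geometries come from B3LYP-D3(BJ)/def2-SVP. This step's barrier is 34.9 kcal/mol at B3LYP/def2-SVP and 36.0 kcal/mol at B3LYP-D3(BJ)/def2-SVP: it moves by +1.1 kcal/mol. In its class, 98 steps computed alike, the same change comes to -1.2 kcal/mol in the median and to between -2.2 kcal/mol and +0.3 kcal/mol in eight of ten: this step lies over the upper end of that span. In size the class's median move, -1.2 kcal/mol, stays under the allowance, so the allowance matters more; what carries over to a next step computed alike is the barrier at B3LYP/def2-SVP plus the class's median, with an allowance of 1.5 kcal/mol, as an estimate of the barrier at B3LYP-D3(BJ)/def2-SVP: it held in eight of ten or more of these steps. By themselves this step's two barriers differ by 1.1 kcal/mol; once the median is added the distance is 2.3 kcal/mol (the sum: 33.7 kcal/mol): outside the allowance; on this step the median added makes the miss larger, not smaller. This step is one of the 98 steps counted.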